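Question: given `C[C:2](C)=[C:4]=O.C[C:5]#[C:6]Br>>C[C:2]1(C)[C:4](=O)[C:6](Br)=[C:5]1C`, which bonds have to be made and which broken, and how high is the barrier of this step?

The step drawn here, read from left to right, is a [2+2] cycloaddition of a ketene with an alkyne to a cyclobutenone.

The bonds to be made are C2-C5 and C4-C6. No connection between atoms is lost; two existing bonds change their order instead. C2-C4 drops to a single bond, and C6-C5 drops from a triple to a double bond. Four carbon atoms react, C2 and C4 from one molecule, C5 and C6 from the other.

The ketene is `C[C:2](C)=[C:4]=O`. Its C2 carries two methyl groups and is doubly bonded to C4. C4 is in turn doubly bonded to the oxygen atom and bears no other substituent. The alkyne is `C[C:5]#[C:6]Br`. Its C5 carries a methyl group, its C6 a bromine atom, and neither alkyne carbon bears a hydrogen. Neither molecule carries a formal charge as drawn.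

The pairing as drawn joins the dimethyl-substituted end of the ketene, C2, to the methyl-bearing alkyne carbon, C5. It joins the carbonyl carbon, C4, to the bromine-bearing alkyne carbon, C6. The two reactants give a single product, `C[C:2]1(C)[C:4](=O)[C:6](Br)=[C:5]1C`. New in it is a four-membered ring of C2, C4, C6 and C5, all carbon, with the double bond between C5 and C6. C2 now bears its two methyl groups and two ring bonds, C4 is a ring ketone carbon, C6 keeps the bromine atom and C5 keeps the methyl group.

The geometries come from B3LYP-D3(BJ)/def2-SVP; the barriers, electronic energies in the gas phase, count from the separated molecules.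

This step's barrier is 26.2 kcal/mol at M06-2X/def2-TZVP and 25.5 kcal/mol at ωB97M-V/def2-TZVP: it moves by -0.7 kcal/mol.

Its class, 70 steps computed alike, has a median of -0.8 kcal/mol for that change, with eight of ten from -1.5 kcal/mol to +0.3 kcal/mol: this step lies inside that span.

For a next step of this class computed alike: add the class's median to the barrier at M06-2X/def2-TZVP and allow for 1.1 kcal/mol: in eight of ten or more of these steps the sum lay that near the barrier at ωB97M-V/def2-TZVP.

For this step the sum is 25.4 kcal/mol and the barrier at ωB97M-V/def2-TZVP 25.5 kcal/mol: 0.1 kcal/mol apart, within the allowance; taken as it is, the barrier at M06-2X/def2-TZVP misses that at ωB97M-V/def2-TZVP by 0.7 kcal/mol; this step is itself among the 70 steps counted.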